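`[Pd+:6]<-1<-2(<-[P:4](C)(c3c(cccc3)[P:7]1(C)C)C)(<-[CH2:2]=[CH:5]2C(=[O:8])OC)[c:3]1c(cc(c(c1)NC(=O)C1CCN(CC1)CC)OC)[NH2:1]`

The organic partner is methyl acrylate, held side-on on Pd6 through C2 and C5, and you asked what it costs to join it to the aryl ring held on the same metal through C3. Here is the step: `[Pd+:6]<-1<-2(<-[P:4](C)(c3c(cccc3)[P:7]1(C)C)C)(<-[CH2:2]=[CH:5]2C(=[O:8])OC)[c:3]1c(cc(c(c1)NC(=O)C1CCN(CC1)CC)OC)[NH2:1]>>[Pd+:6]<-1<-2([C@H:5](C(OC)=[O:8])[CH2:2][c:3]31cc(c(OC)cc3[NH2:1])NC(=O)C1CCN(CC)CC1)<-[P:4](C)(C)c1c(cccc1)[P:7]2(C)C`

The drawing shows an insertion of an alkene into a bond between cationic palladium and an aryl carbon. Arrows in the drawing mark atoms through which ligands lend electrons to the metal, and arrows from neighbouring carbons stand together for one side-on hold. OrbMol v2 (a neural network potential) provided the geometries and energies. The ligands of Pd6 at the start include bis(dimethylphosphino)benzene. P4 and P7 each carry methyl groups and are bonded to neighbouring carbons of a benzene ring. The aryl ring has an amino group holding H1 on the carbon next to C3, a methoxy group, and an amide leading to a piperidine ring with an ethyl group on its nitrogen. The ester on C5 holds O8 as its carbonyl oxygen. The whole holds one positive charge overall, and no counterion was included. This is a single step of the cycle, from a complex taken as already formed. In the drawing C3-C2 forms while Pd6-C2 breaks, Pd6-C3 loosens, C5-C2 drops from a double to a single bond and Pd6-C5 becomes a full single bond. At the start C3 stands across Pd6 from P4, at the end C5 from P7; rearranged forms were not computed. At the start the alkene already lies in the plane of the other ligands, and the cost of turning it from an upright form is not counted.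

The forecaster had the drawing, the kind of step, the method and a note on the starting form, but no number. The forecaster judged the chelate small and rigid, its methyl groups adding little crowding, and looked for no help from relief of crowding. It took P4 as a strong donor weakening the aryl bond across the metal, with the alkene already in place for insertion. The electron-rich ring seemed ready to migrate to C2, the terminal carbon of an electron-poor acrylate, while the positive charge and the ester eased the growing bond from Pd6 to C5, and the barrier looked middling. A contact from H1 to O8 seemed to steady the start and, if strained at the transition state, to add a little to the climb. The forecaster judged the trade of a side-on alkene and a metal-aryl bond for a carbon-carbon bond and a metal-alkyl bond clearly downhill, with the weak contact to C3 at the open site recovering only part of the loss. The saddle point was pictured as four-centred and somewhat early, with Pd6-C3 stretching only a little.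

Now to the calculation. OrbMol v2 imitates ωB97M-V/def2-TZVPD, and a small network trained at this level on like steps corrected the electronic energies. Here is the answer to your question. Gas-phase electronic energy is meant, measured from the first minimum, except where stated. The step needs a climb of 2.0 kcal/mol in electronic energy to the saddle point. One initial conformer underlies the barrier. The calculation also gives a barrier of 2.1 kcal/mol in free energy (298 K, one atmosphere, low modes treated after Grimme). On the barrier in electronic energy the forecaster offered 14.0 kcal/mol, which is 12.0 kcal/mol too high. The step ends 25.3 kcal/mol below its start in electronic energy. On the end minus the start in electronic energy the forecaster offered -13.0 kcal/mol, which is 12.3 kcal/mol too high. In free energy at 298 K the end lies at -23.6 kcal/mol against the start. The correction enters the electronic energy only, and the thermal terms are the potential's own. One barrier of the step, forward or back, lies near the method's error.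

Follow the forming bond first. C3-C2 passes from 2.59 Å at the outset to 2.13 Å at the top and to 1.53 Å at the finish. On C3-C2 at the saddle point the forecaster said 2.03 Å, which is 0.10 Å too short. Then take the bond to the aryl carbon. At the outset Pd6-C3 is 2.07 Å, at the top 2.10 Å. The guess of 2.11 Å for Pd6-C3 in the transition state proved 0.01 Å too long. Pd6-C2 is 2.31 Å at the outset, 2.32 Å at the top and 2.68 Å at the finish. C3 stays on Pd6 at the end in a looser hold, drawn as an arrow. Pd6-C5 is 2.17 Å at the top and 2.09 Å at the finish. C5-C2 measures 1.41 Å at the top, against 1.36 Å at the outset and 1.53 Å at the finish. At the top Pd6-P4 reads 2.30 Å; it is 2.34 Å at the outset and 2.24 Å at the finish. Pd6-P7 moves from 2.26 Å at the outset to 2.28 Å at the top and to 2.35 Å at the finish. At the outset the angle C3-Pd6-C5 is 106°, at the top 93°. The amino group and the ester carbonyl end the tour. At the top H1···O8 reads 2.1 Å; it is 2.2 Å at the outset and 1.9 Å at the finish.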